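Two bonds have to be made and two multiple bonds reduced in `Fc1ccccc1/[CH:1]=[S+:9]/[O-:3].FC(F)(F)[C:4]#[CH:7]>>Fc1ccccc1[C@@H:1]1[S:9][O:3][C:4](C(F)(F)F)=[CH:7]1`: C1-C7 and O3-C4 form, C1-S9 drops to a single bond and C7-C4 drops to a double bond.

The step drawn here, read from left to right, is a 1,3-dipolar cycloaddition of a sulfine (a thiocarbonyl oxide) to an alkyne.

The sulfine `Fc1ccccc1/[CH:1]=[S+:9]/[O-:3]` is the three-atom partner. Its chain runs C1, S9, O3. C1 carries one hydrogen and an aromatic ring, and a double bond joins it to S9. S9 bears a formal positive charge, and O3, bonded to S9 alone, bears a formal negative charge. The aromatic ring is a phenyl ring with a fluorine atom on the carbon next to the one attached to C1, and it takes part in none of the bond changes.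

The alkyne `FC(F)(F)[C:4]#[CH:7]` is the two-atom partner, and it carries no formal charges. A triple bond joins C4 and C7. C7 is the terminal carbon and carries one hydrogen. C4 carries the trifluoromethyl group, whose carbon stands outside the reacting atoms.

The drawing fixes which end meets which: C1, the carbon of the sulfine, is joined to C7, the alkyne carbon bearing hydrogen, and O3 is joined to C4, the alkyne carbon bearing the trifluoromethyl group. S9 forms no new bond and stands between C1 and O3 on both sides of the arrow.

The product `Fc1ccccc1[C@H:1]1[CH:7]=[C:4](C(F)(F)F)[O:3][S:9]1` holds a new five-membered ring of C1, S9, O3, C4 and C7, and its drawing shows no formal charges. C1 is now a stereocentre, drawn in one configuration, with hydrogen, the fluorinated aromatic ring, S9 and C7 as its four substituents. C4 bears O3 and the trifluoromethyl group, C7 keeps its hydrogen, and the ring double bond joins these two carbons.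

B3LYP-D3(BJ)/def2-SVP for energies, geometries and harmonic frequencies alike, ideal gases at 298.15 K and 1 atm each; in this class two molecules meet at the saddle point, and barriers count from the separated molecules. A Gibbs free energy of activation adds to the electronic barrier the changes in zero-point energy, thermal enthalpy and, times minus the temperature, entropy. A correction of +12.6 kcal/mol leads from 8.8 kcal/mol in electronic energy to 21.4 kcal/mol in free energy. The entropy term alone comes to +12.1 kcal/mol: at the saddle point two molecules move as one unit, and free motion has turned into vibration. Over 615 counted reactions of the class: a median of +13.8 kcal/mol, +12.6 kcal/mol to +15.3 kcal/mol for four in five; here it lies at the lower end of that range. For a further reaction of the class: its electronic barrier plus 13.8 kcal/mol, margin 1.5 kcal/mol: enough in at least four of five counted reactions. Here: 22.6 kcal/mol by the sum, 21.4 kcal/mol by the calculation: 1.2 kcal/mol apart, inside the margin. A basis as small as def2-SVP describes oxidised sulfur poorly. B3LYP-D3(BJ)/def2-SVP puts this step's electronic barrier too low: on the same geometries ωB97M-V/def2-TZVP gives 17.8 kcal/mol.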